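Question: for the step `[H]/N=[C:2](\C[CH:4]=[C:7](N)N)[NH2:3]>>[H]/N=[C:2]1\C[C@@H:4]1[C:7](N)(N)[NH2:3]`, how high is the barrier at each level applied to it, and how does each other level differ from the level of the geometry?

At the saddle point the reacting atoms C2, N3, C7 and C4 form a ring of four atoms, and every bond that changes lies in it. The reactant `[H]/N=[C:2](\C[CH:4]=[C:7](N)N)[NH2:3]` is an open chain. C2 carries an imine nitrogen, the amino group N3 and a methylene group. That methylene group leads on to C4, which is doubly bonded to C7, and C7 carries two amino groups. In the product `[H]/N=[C:2]1\C[C@@H:4]1[C:7](N)(N)[NH2:3]` the amino group N3 stands on C7. C2-N3 breaks and C7-N3 forms. C2-C4 forms as well, so C2, the methylene carbon and C4 make a ring of three carbon atoms in the product. C7-C4 drops to a single bond. The imine nitrogen stays on C2 throughout.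

The saddle point and the minima on both sides of it were optimised at B3LYP-D3(BJ)/def2-SVP in the gas phase; every other level enters as a single point on those structures. What is open is this: how high is the barrier at the level of the geometry, what does each of the two other levels make of it, and which way and by how much does each differ?

A convention comes before the energies: unless something else is named, an energy here is an electronic energy at B3LYP-D3(BJ)/def2-SVP in the gas phase, and a barrier is counted from the minimum at the reactant end of the path.

For the migration of N3 with ring closure, keeping the structures of the saddle point and of the minima on both sides as B3LYP-D3(BJ)/def2-SVP gave them, the barrier in electronic energy above the minimum at the reactant end of the path in the gas phase is 80.2 kcal/mol at B3LYP-D3(BJ)/def2-SVP, 81.4 kcal/mol at B3LYP/def2-SVP and 76.5 kcal/mol at ωB97M-V/def2-TZVP.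

The reaction energies are next. The level of the geometry yields a reaction energy of 35.3 kcal/mol in electronic energy between the minima at the two ends of the path at B3LYP-D3(BJ)/def2-SVP in the gas phase. The second level yields a reaction energy of 36.3 kcal/mol in electronic energy between the minima at the two ends of the path at B3LYP/def2-SVP//B3LYP-D3(BJ)/def2-SVP in the gas phase. The third level yields a reaction energy of 32.0 kcal/mol in electronic energy between the minima at the two ends of the path at ωB97M-V/def2-TZVP//B3LYP-D3(BJ)/def2-SVP in the gas phase.

Now the shifts of the barrier against the level of the geometry, in the same order of levels. In electronic energy in the gas phase, the change from B3LYP-D3(BJ)/def2-SVP to B3LYP/def2-SVP//B3LYP-D3(BJ)/def2-SVP raises the barrier, counted from the minimum at the reactant end of the path, by 1.2 kcal/mol. In electronic energy in the gas phase, the change from B3LYP-D3(BJ)/def2-SVP to ωB97M-V/def2-TZVP//B3LYP-D3(BJ)/def2-SVP lowers the barrier, counted from the minimum at the reactant end of the path, by 3.7 kcal/mol.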